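`Fc1cccc([C:8]#[N+:6][O-:2])c1.C[C:4]#[C:7]CO>>C[c:4]1[c:8](-c2cccc(F)c2)[n:6][o:2][c:7]1CO`

`CC(C)[C:8]#[N+:6][O-:2].C[C:4]#[C:7]CO>>CC(C)[c:8]1[n:6][o:2][c:7](CO)[c:4]1C`

Read from left to right, both reactions drawn here are of one class: each is a 1,3-dipolar cycloaddition of a nitrile oxide to an alkyne.

The single change between the two structures is the group on C8: the 3-fluorophenyl member carries a benzene ring with a fluorine atom meta to the ring carbon bonded to C8, and the isopropyl member carries an isopropyl group. C8 gains a bond in the reaction, and the changed group is attached directly to it. In each member one molecule is a nitrile oxide, with C8 triply bonded to N6, a positive charge on N6, and a negative charge on O2, which is bonded to N6. The partner is the same alkyne in both members: its triple bond joins C4 and C7, with a methyl group on C4 and a hydroxymethyl group on C7. Two new bonds form between the molecules, C8-C4 and O2-C7. As drawn, no bond between the labelled atoms breaks. C8-N6 and C4-C7, each drawn triple in the reactants, stand as ring bonds in the products. Each product is an isoxazole, a five-membered ring that runs C8, N6, O2, C7, C4, with the methyl group on C4 and the hydroxymethyl group on C7.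

The energies at both levels rest on the geometries optimised at B3LYP-D3(BJ)/def2-SVP; the zero of both barriers is the separated molecules; which barrier is the lower is said only for gaps over 1.0 kcal/mol; every barrier below is an electronic energy in the gas phase. The barriers at B3LYP/def2-SVP are 17.0 kcal/mol for the 3-fluorophenyl member and 15.6 kcal/mol for the isopropyl member; the gap is 1.4 kcal/mol, and the lower barrier is the isopropyl member's. For the 3-fluorophenyl member the barrier at B3LYP-D3(BJ)/def2-SVP is 9.0 kcal/mol, for the isopropyl member it is 8.2 kcal/mol; at 0.8 kcal/mol apart the two are too close to call. With the change of level the 3-fluorophenyl member's barrier moves by -8.0 kcal/mol and the isopropyl member's by -7.4 kcal/mol; the gap, the isopropyl member's barrier less the 3-fluorophenyl member's, goes from -1.4 kcal/mol to -0.8 kcal/mol: a move of 0.6 kcal/mol. Over 342 counted pairs, made of 234 reactions of this class, the same change of level moves a barrier by 6.2 kcal/mol in the median and a pair's gap by 0.4 kcal/mol, sizes without sign; eight of ten gaps move by 1.0 kcal/mol or less; where the gap is called at B3LYP/def2-SVP, in 188 pairs, the order holds at B3LYP-D3(BJ)/def2-SVP in 162, turns in none and is too close to call in 26; this pair is among those counted. Where a further pair of the class comes in, the gap at B3LYP-D3(BJ)/def2-SVP is estimated as the gap at B3LYP/def2-SVP, plus or minus 1.0 kcal/mol in eight cases of ten; a barrier by itself moves by 6.2 kcal/mol in the median, at least twice as far as a gap (0.4 kcal/mol); the 1.0 kcal/mol comes from the spread of the gaps' moves and says nothing of the error of either level. The gap of this pair moves by 0.6 kcal/mol, which lies within the 1.0 kcal/mol that covers eight cases of ten; the isopropyl member has the lower barrier at B3LYP/def2-SVP; at B3LYP-D3(BJ)/def2-SVP the two are too close to call.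

How often such an estimate holds was counted on some computed cases of the class; for further cases it may hold less often.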